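The forecaster's first look falls on the drawn step, `CC(=O)OC[C:8](/[CH:9]=[N:5]/C)=[N+:4]=[N-:6]>>CC(=O)OC[c:8]1[cH:9][n:5](C)[n:6][n:4]1`. The step drawn here, read from left to right, is a ring closure of an alpha-diazoimine to a 1,2,3-triazole. The forecaster reasoned that the lone pair on the imine nitrogen N5 would attack the terminal nitrogen N6 of the diazo group. As drawn, C8 bears the diazo group and an acetoxymethyl chain, while C9 bears one hydrogen and is doubly bonded to N5. The diazo unit runs from C8 through N4 to N6, with a formal plus charge on N4 and a formal minus charge on N6. N5 carries a methyl group and keeps it in the product. The product ring holds five atoms: C8, C9, N5, N6 and N4. One new bond is drawn, N5-N6, and nothing is drawn as breaking.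

The forecaster pictured a cyclization over five atoms in which the diazo unit would accept electrons and N5 would serve as the nucleophilic end. The forecaster judged that the geometry of the reactant was already suitable. It reasoned that the imine as drawn placed the lone pair of N5 on the side facing the diazo group. The forecaster concluded that no conformational change of note should be needed. It thought that N6 would be electrophilic because C8 was part of a conjugated push-pull system with the imine. The forecaster assumed that the acetoxymethyl group would neither conjugate nor strongly perturb the reacting atoms, and that the methyl group would slightly raise the nucleophilicity of N5. The forecaster argued that the barrier should be kept down because the reacting ends were held near each other and no sigma bond had to be given up. The forecaster guessed a single figure for that barrier. The forecaster expected a strongly exothermic step on reaching the triazole. It reasoned that such a step should give an early transition state. The forecaster inferred that the N5-N6 distance there should lie between the single bond of the product and the starting separation. It guessed one figure for that distance too.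

The computed path begins with its saddle point. The saddle structure has a single imaginary frequency of 179i cm-1, and the path runs in one stage. For the energies, barriers are counted from the minimum at the reactant end of the path; unless something else is named they are given in electronic energy, in the gas phase, at ωB97X-D/def2-TZVP//B3LYP-D3(BJ)/def2-SVP. The ring closure comes with a reaction energy of -27.4 kcal/mol in electronic energy between the minima at the two ends of the path at ωB97X-D/def2-TZVP//B3LYP-D3(BJ)/def2-SVP in the gas phase. The next question is the medium around the molecule. Going from the gas phase to a conductor-like polarizable continuum model of acetonitrile at B3LYP-D3(BJ)/def2-SVP, in electronic energy, moves the barrier, counted from the reactant at its lowest located minimum, by 0.9 kcal/mol, which counts as about the same. Going from the gas phase to a conductor-like polarizable continuum model of toluene at B3LYP-D3(BJ)/def2-SVP, in electronic energy, moves the barrier, counted from the reactant at its lowest located minimum, by 0.5 kcal/mol, which counts as about the same. Now the height of the barrier across the methods. Keeping the structures of the saddle point and of the minima on both sides as B3LYP-D3(BJ)/def2-SVP gave them, the barrier in electronic energy above the minimum at the reactant end of the path in the gas phase is 6.1 kcal/mol at B3LYP-D3(BJ)/def2-SVP, 7.4 kcal/mol at B3LYP-D3(BJ)/def2-TZVP, 9.1 kcal/mol at M06-2X/6-31G(d), 7.5 kcal/mol at ωB97X-D/def2-SVP and 8.9 kcal/mol at ωB97X-D/def2-TZVP. The blind forecast of 12.0 kcal/mol for the barrier in electronic energy above the minimum at the reactant end of the path at ωB97X-D/def2-TZVP//B3LYP-D3(BJ)/def2-SVP in the gas phase came out 3.1 kcal/mol too high.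

Next comes the distance between the two reacting ends. The finished ring has N5-N6 at 1.35 Å at the product end of the path. The saddle structure has N5-N6 at 2.32 Å at the transition state. The forecast of 2.05 Å for N5-N6 came out 0.27 Å too short.

The electron distribution can be read at both points of the path. The bond orders are of Wiberg's kind, in the IAO basis and the charges are IAO charges, at B3LYP-D3(BJ)/def2-SVP. The calculation assigns -0.30 e on N5 at the reactant end of the path and -0.26 e on N5 at the transition state. For the other end of the new bond it assigns -0.08 e on N6 at the reactant end of the path and -0.04 e on N6 at the transition state. The saddle structure carries a bond order of 0.28 for N5-N6, and N5-N6 has made 19% of its change in bond order. The remaining bonds that change stand at a bond order of 1.15 for C9-C8, a bond order of 1.77 for N5-C9 and a bond order of 2.24 for N4-N6. The blind forecast that the transition state would be early holds: the saddle point is early.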